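A benzene ring fused to a five-membered lactam is joined through a carbon-carbon double bond to a second five-membered ring, which holds a ketone and a ring nitrogen and is fused to another benzene ring: `CN(C)C[CH2:1][N:7]([C:6](=[O:4])[c:2]1cc2c(NC(=O)/C2=C2/C(=O)c3c(cccc3)N2)c[cH:5]1)[CH3:3]`. The double bond starts at the lactam carbon beside the lactam carbonyl and ends at the carbon between the ketone and the ring nitrogen of the second unit. On the benzene ring of the lactam unit, C2 stands opposite the fusion carbon that bears the lactam nitrogen, with C5 as a neighbour. C2 bears the amide carbon C6, which also holds O4 and N7. The motion is a rotation about the bond from carbon to nitrogen in a tertiary amide. N7 carries the methyl carbon C3 and the methylene carbon C1, the first link of an ethylene chain that ends in a dimethylamino group. The origin of energies and structures is OrbMol v2, which is a neural network potential. Rotation about C6-N7 carries C1 and C3 around the axis, while O4 and C2 stay with C6.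

Which substituent of N7 lies beside O4 at each stage? Does C6-N7 stretch on the way up? Does N7 keep its bonds in one plane? Does the carbonyl respond? Does the benzene ring on C6 stay still? What does the passage cost, and does the end lie level with the start?

The shape is read at the outset, at the top and at the finish. The side of O4 is held by C1 at the outset and by C3 at the finish. At the top C1 and C3 straddle the carbonyl plane and lean toward O4. At the top the torsion angle O4-C6-N7-C1 comes to 64°; it is about 5° at the outset and about 155° at the finish. At the top the torsion angle O4-C6-N7-C3 comes to -68°; it is about -165° at the outset and about -5° at the finish. C6-N7 is 1.36 Å at the outset, 1.43 Å at the top and 1.37 Å at the finish. At the outset the angle sum at N7 is 359°, at the top about 340°, at the finish 356°. At the top C6-O4 reads 1.21 Å; it is 1.22 Å at the outset and 1.22 Å at the finish. C6-C2 turns as well on the way. The departure from flat about C6-C2 reads about 0° at the top, against about 35° at the outset and about 40° at the finish. C6-C2 is 1.50 Å at the outset, 1.49 Å at the top and 1.50 Å at the finish. OrbMol v2 was trained to match ωB97M-V with def2-TZVPD. The energies complete the account. Numbers mean gas-phase electronic energy, measured from the starting minimum. The passage demands a climb of 14.5 kcal/mol to the saddle point. The path was traced from one initial conformer. The end lies at 0.9 kcal/mol against the start, which counts as level. Only one of the two paths over the top was computed.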